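The reaction as drawn is `CC(=O)[CH:5]=[N+:3]=[N-:9].CC(C)OC[C:6]#[CH:2]>>CC(=O)[C@@H:5]1[N:3]=[N:9][CH:2]=[C:6]1COC(C)C`. On the left, C5 carries an acetyl group and one hydrogen and is bonded to N3, which is bonded in turn to the terminal N9. In the alkyne, C6 carries an isopropoxymethyl group and C2 carries one hydrogen. As drawn, from left to right, this step is a 1,3-dipolar cycloaddition of a diazo compound to an alkyne. Two bonds form: C5-C6 and N9-C2. They join the two ends of the chain of C5, N3 and N9 to the two alkyne carbons, so a five-membered ring closes in the product `CC(=O)[C@@H:5]1[N:3]=[N:9][CH:2]=[C:6]1COC(C)C`. C5-N3 drops to a single bond, and C6-C2, drawn triple on the left, is drawn double on the right. In the product, C5 still bears the acetyl group, C6 the ether side chain and C2 its hydrogen.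

The saddle point and the minima on both sides were optimised at B3LYP-D3(BJ)/def2-SVP in the gas phase, and every other level named here is a single point on those geometries. At that saddle point the reacting atoms form a ring of five atoms, and the non-reacting carbonyl group on C5 is s-trans, with its oxygen on the side of its bond to C5 away from the double bond C5-N3. How high is the barrier to this saddle point, and what is the reaction energy? How far do these numbers differ from one level to another on the same structures?

What follows is electronic energy at B3LYP-D3(BJ)/def2-SVP in the gas phase, with each barrier counted from the separated molecules, wherever nothing else is named. The calculation arrives at a barrier that comes to 12.4 kcal/mol in electronic energy above the separated molecules at B3LYP-D3(BJ)/def2-SVP in the gas phase. For the whole step it places a -50.0 kcal/mol reaction energy in electronic energy between the separate, relaxed molecules of the two sides at B3LYP-D3(BJ)/def2-SVP in the gas phase. Each shift below is counted against this starting level.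

The next level is M06-2X/def2-TZVP, with another functional and another basis set. On the same structures the step has a barrier that comes to 19.3 kcal/mol in electronic energy above the separated molecules at M06-2X/def2-TZVP//B3LYP-D3(BJ)/def2-SVP in the gas phase. The whole step carries a -46.3 kcal/mol reaction energy in electronic energy between the separate, relaxed molecules of the two sides at M06-2X/def2-TZVP//B3LYP-D3(BJ)/def2-SVP in the gas phase. What is the shift in the barrier? Going from B3LYP-D3(BJ)/def2-SVP to M06-2X/def2-TZVP//B3LYP-D3(BJ)/def2-SVP, in electronic energy in the gas phase, raises the barrier, counted from the separated molecules, by 6.9 kcal/mol.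

The level after that has the same basis set and another functional: ωB97M-V/def2-TZVP. Here the step has a barrier that comes to 17.2 kcal/mol in electronic energy above the separated molecules at ωB97M-V/def2-TZVP//B3LYP-D3(BJ)/def2-SVP in the gas phase. Across the whole step stands a -51.6 kcal/mol reaction energy in electronic energy between the separate, relaxed molecules of the two sides at ωB97M-V/def2-TZVP//B3LYP-D3(BJ)/def2-SVP in the gas phase. And the shift for this level? Going from B3LYP-D3(BJ)/def2-SVP to ωB97M-V/def2-TZVP//B3LYP-D3(BJ)/def2-SVP, in electronic energy in the gas phase, raises the barrier, counted from the separated molecules, by 4.8 kcal/mol.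

One level remains, and for the saddle point it yields a barrier that comes to 17.7 kcal/mol in electronic energy above the separated molecules at ωB97X-D/6-311+G(d,p)//B3LYP-D3(BJ)/def2-SVP in the gas phase. For the whole step it yields a -51.7 kcal/mol reaction energy in electronic energy between the separate, relaxed molecules of the two sides at ωB97X-D/6-311+G(d,p)//B3LYP-D3(BJ)/def2-SVP in the gas phase. One shift remains open. Going from B3LYP-D3(BJ)/def2-SVP to ωB97X-D/6-311+G(d,p)//B3LYP-D3(BJ)/def2-SVP, in electronic energy in the gas phase, raises the barrier, counted from the separated molecules, by 5.3 kcal/mol.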